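The bonds to be made and broken lie between the labelled atoms of this reaction: `[H]/N=[C:9](\C)[NH:5]/[C:6](C)=[CH:4]/C>>[H]/N=[C:9](\C)[CH:4](C)/[C:6](C)=[N:5]/[H]`. The steps of its class are taken from two public data sets and computed anew: those in which the same pattern of bonds between the same elements forms, breaks and changes in order. The bond to make is C9-C4, and the bond to break is N5-C9.

The reactant is an open chain with no ring and no formal charge as drawn. C9 is the central carbon of an amidine: it carries a methyl group, a double bond to a nitrogen that bears one hydrogen, and a single bond to N5. N5 bears one hydrogen and links C9 to C6. C6 carries a methyl group and a double bond to C4, and C4 carries one hydrogen and a methyl group.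

The piece of the chain that changes partner is C9 with its methyl group and its imine nitrogen. It is bound to N5 on the left of the arrow and to C4 on the right. In the same step, N5-C9 breaks and C9-C4 forms, N5-C6 rises to a double bond, and C6-C4 drops to a single bond. At the saddle point the reacting atoms C9, N5, C6 and C4 form a ring of four atoms. No hydrogen changes its atom in this step, and the double bond from C9 to its imine nitrogen stands on both sides of the arrow.

The product is new in its C9-C4 bond and its double bond between N5 and C6. C4 now bears C9, C6, a methyl group and a hydrogen, and N5 is an imine nitrogen bearing its hydrogen, which places an imine group on each side of C4.

Both barriers are electronic energies in the gas phase, counted from the minimum at the reactant end of the path, on geometries from B3LYP-D3(BJ)/def2-SVP. This step's barrier reads 61.9 kcal/mol at M06-2X/def2-TZVP and 59.8 kcal/mol at ωB97M-V/def2-TZVP, a move by -2.1 kcal/mol. The 196 steps of its class computed alike show -1.6 kcal/mol in the median for that change, eight of ten between -2.2 kcal/mol and 0.0 kcal/mol: this step lies inside that span. Add the class's median to a barrier at M06-2X/def2-TZVP: in eight of ten or more of these steps the sum lay within 1.6 kcal/mol of the barrier at ωB97M-V/def2-TZVP; on a next step of the class allow for as much. For this step too the sum came within the allowance: 60.3 kcal/mol, 0.5 kcal/mol from its barrier at ωB97M-V/def2-TZVP; without the median added the miss is 2.1 kcal/mol; this step is one of the 196 steps counted.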